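Which bonds have to be made and broken in `C[CH2:8][OH:5].COC(=O)C[C@H](C)[CH:9]=[O:1]>>C[CH:8]=[O:5].COC(=O)C[C@H](C)[CH2:9][OH:1]`?

As drawn, from left to right, this step is an uncatalysed transfer of two hydrogens from an alcohol to a carbonyl group.

H8-C8 and O5-H5 break; H8-C9 and H5-O1 form.

Where do H8 and H5 sit in the reactants? The alcohol is ethanol, `C[CH2:8][OH:5]`. H8 is one of the two hydrogens on C8, which also bears a methyl group and O5, and H5 is the hydroxyl hydrogen on O5.

What becomes of ethanol? C8-O5 rises to a double bond, and the product is acetaldehyde, `CC=O`.

What receives the two hydrogens? The partner `COC(=O)C[C@H](C)[CH:9]=[O:1]` is an aldehyde with a methyl ester group at the other end of its chain. C9 is the aldehyde carbon, double-bonded to O1. It bears one hydrogen and a stereocentre, and that stereocentre carries a methyl group, a hydrogen and the methylene group joined to the ester carbonyl.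

What becomes of the aldehyde? C9-O1 drops to a single bond. C9 now bears two hydrogens, O1 is a hydroxyl oxygen, and the product is the hydroxy ester `COC(=O)C[C@H](C)CO`.

One level serves throughout, B3LYP-D3(BJ)/def2-SVP, and the energies are electronic; the zero of every barrier is the separated molecules; every structure stays as optimised in the gas phase; a solvent model changes the energy alone.

This step's barrier stands at 19.9 kcal/mol in the gas phase and at 22.6 kcal/mol in a conductor-like polarizable continuum model of acetonitrile, a shift of +2.7 kcal/mol with the change of medium.

Among the steps counted for the class, 249 in all, the median shift of the barrier is +2.4 kcal/mol; eight of ten lie between +1.7 kcal/mol and +3.0 kcal/mol; this step, itself counted, lies within that span.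

When a further step of the class is taken up, its barrier in the gas phase plus 2.4 kcal/mol stands for the one in the conductor-like model of acetonitrile; the margin that goes with the estimate is 0.7 kcal/mol, the span's greatest distance from the median; the margin tells how well the one medium's barrier can stand in for the other's, nothing on the continuum model's accuracy.

Carried out on this step, the rule gives 19.9 kcal/mol plus 2.4 kcal/mol, that is 22.3 kcal/mol, beside 22.6 kcal/mol computed in the conductor-like model of acetonitrile, so that 0.3 kcal/mol lies between the two, inside the margin; had nothing been added, 2.7 kcal/mol would lie between the two. With the geometries unchanged, a better level, ωB97M-V/def2-TZVP, gives this step a gas-phase barrier of 29.0 kcal/mol.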